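`CC(C)C[N+:8](=[CH2:1])[CH-:2]/[CH:7]=[CH:6]\[CH3:4]`

H4-C1 has to be made and H4-C4 has to be broken in `CC(C)C[N+:8](=[CH2:1])[CH-:2]/[CH:7]=[CH:6]\[CH3:4]>>CC(C)C[N:8]([CH3:1])/[CH:2]=[CH:7]\[CH:6]=[CH2:4]`. The step drawn here, read from left to right, is a [1,6] shift of hydrogen from a methyl group, cis to the dipole on the far carbon of the vinyl group, to the methylene end of a vinyl azomethine ylide, giving an N-methyl-1-aminodiene. The reactant has no net charge but carries two formal charges: plus on N8 and minus on C2. N8 is bonded to three carbons: C1 through a double bond, C2 through a single bond, and the carbon of an isobutyl group. C1 is a methylene end with two hydrogens. C2 bears one hydrogen and is joined to C7. C7 and C6 share a double bond, each bearing one hydrogen, and C2 and C4 stand cis across it. C4 is a methyl carbon, bearing H4 and two other hydrogens. In the product, C1 is a methyl group on N8, with H4 as its third hydrogen, and N8-C1 drops to a single bond. C7-C2 rises to a double bond, C6-C7 drops to a single bond, and C4-C6 rises to a double bond, which leaves C4 a methylene end with two hydrogens. The product carries no formal charges. Both barriers start from the reactant at its lowest located minimum; B3LYP-D3(BJ)/def2-SVP, gas phase, is the level of geometries, harmonic frequencies and energies alike; in this class one molecule passes through the saddle point. Vibrations keep half a quantum each even at absolute zero: the zero-point energy; its change on the way to the saddle point goes into the barrier. This step's correction, -1.5 kcal/mol, is the barrier with zero-point energy, 4.8 kcal/mol, less the electronic barrier, 6.3 kcal/mol. A median correction of -1.6 kcal/mol comes from 127 counted steps of the class; the range -2.1 kcal/mol to -1.2 kcal/mol covers four of five; the step told here lies inside that range. Taking 1.6 kcal/mol off the electronic barrier of each of these steps gave the one with zero-point energy to within 0.5 kcal/mol in at least four cases in five: the margin to keep. The rule's answer for this step is 4.7 kcal/mol, the calculated barrier 4.8 kcal/mol; they part by 0.1 kcal/mol: inside the margin.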